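Five atoms form the ring in which the bonds change, and I write the step down: `[CH2:2]=[N+:3]=[N-:5].FC(F)(F)c1cccc(C[C:9]#[CH:7])c1>>FC(F)(F)c1cccc(C[C:9]2=[CH:7][N:5]=[N:3][CH2:2]2)c1`. The ring holds C2, N3, N5, C7 and C9. C2 carries two hydrogens and is bound to N3, and N5 is the terminal nitrogen. C7 is the terminal alkyne carbon. C9 carries a methylene linked to a benzene ring, and the trifluoromethyl group stands on that ring, meta to the methylene. Two bonds form: C2-C9 and N5-C7. C2-N3 drops to a single bond. C9-C7 is triple on the left and double on the right. The step drawn here, read from left to right, is a 1,3-dipolar cycloaddition of a diazo compound to an alkyne.

Now I ask what the barrier of this step is. Is it one number? Where does the count start? How does it move when I change the level on fixed structures? And when I change the medium?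

I fix a convention. The level is ωB97M-V/def2-TZVP//B3LYP-D3(BJ)/def2-SVP in the gas phase, the energies are given in electronic energy and a barrier is counted from the separated molecules, unless something else is named. In the calculation the saddle point stands at a barrier of 16.7 kcal/mol in electronic energy above the separated molecules at ωB97M-V/def2-TZVP//B3LYP-D3(BJ)/def2-SVP in the gas phase. I commit to that as my reference.

The two partners also form a complex, and that minimum is a second starting point. From it the same saddle point stands at a barrier of 21.1 kcal/mol in electronic energy above the complex of the two partners at ωB97M-V/def2-TZVP//B3LYP-D3(BJ)/def2-SVP in the gas phase. How far apart do the two zeros lie at the level of the geometries? Counted from the complex of the two partners the barrier in electronic energy at B3LYP-D3(BJ)/def2-SVP in the gas phase is 6.3 kcal/mol higher than counted from the separated molecules. The depth of the complex is no sharp number here: in a double-zeta basis close partners borrow each other's basis functions, and that lowers both the complex and the transition state by a few kcal/mol against the separated molecules.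

Now I hold the structures still and change only the level. Level after level on the same structures (the saddle point and the minima on both sides, from B3LYP-D3(BJ)/def2-SVP), the barrier in electronic energy above the separated molecules in the gas phase reads 13.2 kcal/mol at B3LYP-D3(BJ)/def2-SVP, 11.3 kcal/mol at B3LYP-D3(BJ)/6-31G(d), 16.6 kcal/mol at ωB97X-D/6-311+G(d,p), 18.5 kcal/mol at ωB97X-D/def2-TZVP and 16.7 kcal/mol at ωB97M-V/def2-TZVP. Each shift against the geometry's own level comes next. I start with the same functional in another basis: in electronic energy in the gas phase, the change from B3LYP-D3(BJ)/def2-SVP to B3LYP-D3(BJ)/6-31G(d)//B3LYP-D3(BJ)/def2-SVP lowers the barrier, counted from the separated molecules, by 1.9 kcal/mol. Then I change the functional as well: in electronic energy in the gas phase, the change from B3LYP-D3(BJ)/def2-SVP to ωB97X-D/6-311+G(d,p)//B3LYP-D3(BJ)/def2-SVP raises the barrier, counted from the separated molecules, by 3.4 kcal/mol. Then I keep that functional and change the basis once more: in electronic energy in the gas phase, the change from B3LYP-D3(BJ)/def2-SVP to ωB97X-D/def2-TZVP//B3LYP-D3(BJ)/def2-SVP raises the barrier, counted from the separated molecules, by 5.3 kcal/mol.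

Last comes the medium, on the level of the geometry. With the first medium and one continuum model, at B3LYP-D3(BJ)/def2-SVP, in electronic energy, a conductor-like polarizable continuum model of acetonitrile in place of the gas phase raises the barrier, counted from the separated molecules, by 1.6 kcal/mol. With the second model in that medium, at B3LYP-D3(BJ)/def2-SVP, in electronic energy, the SMD (solvation model based on density) continuum model of acetonitrile in place of the gas phase moves the barrier, counted from the separated molecules, by 0.8 kcal/mol: the two values count as about the same. I turn to the other medium, with the same two models: at B3LYP-D3(BJ)/def2-SVP, in electronic energy, a conductor-like polarizable continuum model of toluene in place of the gas phase moves the barrier, counted from the separated molecules, by 0.9 kcal/mol: the two values count as about the same. And with the last pair, at B3LYP-D3(BJ)/def2-SVP, in electronic energy, the SMD (solvation model based on density) continuum model of toluene in place of the gas phase moves the barrier, counted from the separated molecules, by 0.3 kcal/mol: the two values count as about the same.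

Where does the step lead? The path has a reaction energy of -48.5 kcal/mol in electronic energy between the minima at the two ends of the path at B3LYP-D3(BJ)/def2-SVP in the gas phase. The step has a reaction energy of -52.1 kcal/mol in electronic energy between the minima at the two ends of the path at ωB97M-V/def2-TZVP//B3LYP-D3(BJ)/def2-SVP in the gas phase.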